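`CCO[C@@H:2](C)[C:8](=O)[CH:9]=[N+:6]=[N-:7]`

Of C2-C9, C2-C8 and C9-N6, which bonds are made and which are broken in `CCO[C@@H:2](C)[C:8](=O)[CH:9]=[N+:6]=[N-:7]>>CCO[C@@H:2](C)[CH:9]=[C:8]=O.[N:6]#[N:7]`, and what are the molecules on its two sides? As drawn, from left to right, this step is a Wolff rearrangement.

The left side holds one molecule, a diazo ketone. Its carbonyl carbon C8 is bonded to C2 and to C9, and C9 carries a hydrogen and the diazo unit of N6 and N7, with a formal positive charge on N6 and a formal negative charge on N7. C2 is a stereocentre bearing an ethoxy group, a methyl group and a hydrogen. The right side holds two molecules, a ketene and dinitrogen, each without formal charges. C2-C8 breaks and the new bond C2-C9 forms. As drawn, C9 takes the position at C2 that C8 held on the left, with the same handedness at the stereocentre. C9-N6 breaks, and N6 and N7 make up the dinitrogen, in which N6-N7 rises to a triple bond. C9 has three neighbours on each side, exchanging N6 for C2. C8 has three neighbours on the left and two on the right: C8-C9 rises to a double bond, and C8 is the central carbon of the ketene, double-bonded to C9 and to its oxygen.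

Both reaction energies are differences between the separate, relaxed molecules of the two sides, product side less reactant side; the level is B3LYP-D3(BJ)/def2-SVP in the gas phase, for geometries and harmonic frequencies too; in this class one molecule becomes two; 298.15 K, every species an ideal gas at 1 atm. The correction of this step is -13.0 kcal/mol: its reaction energy is -21.8 kcal/mol in electronic energy and -34.8 kcal/mol in free energy. One molecule ends as two, so vibration has turned into free motion: the entropy term alone comes to -11.1 kcal/mol; the remaining -1.9 kcal/mol of the correction comes from zero-point energy and thermal enthalpy. Across all classes, over 8,144 computed steps in which one molecule becomes two (none larger than 24 non-hydrogen atoms), the corrections have their median at -15.1 kcal/mol; -17.1 kcal/mol to -13.3 kcal/mol holds four in five; a step of an unknown class can go by this: take 15.1 kcal/mol off its electronic reaction energy, give or take 2.0 kcal/mol. The margin is too narrow for some kinds of splitting, though, which take off about 18 kcal/mol. Among 110 counted steps of this class the median correction is -12.7 kcal/mol; -13.3 kcal/mol to -12.1 kcal/mol holds four in five; this step's own correction lies inside that range. To estimate the reaction energy in free energy of a further step of this class, take 12.7 kcal/mol off its electronic reaction energy and allow 0.6 kcal/mol (how far that range reaches from its median); it is the correction's spread that the margin measures: how accurate the reaction energy is at this level is another matter. Here the rule by the count of molecules yields -36.9 kcal/mol and the calculation -34.8 kcal/mol: a gap of 2.1 kcal/mol, outside that rule's margin of 2.0 kcal/mol. By the class's median, -21.8 kcal/mol less 12.7 kcal/mol, the estimate for this step is -34.5 kcal/mol: a gap of 0.3 kcal/mol to the computed -34.8 kcal/mol, inside the class's margin of 0.6 kcal/mol; of the two the class's rule lands nearer. With the geometries unchanged, a better level, ωB97M-V/def2-TZVP, gives this step an electronic reaction energy of -33.6 kcal/mol.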